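I write the step out before anything else: `[CH:2]#[N+:1][S-:8].COC[C:3](c1ncco1)=[O:5]>>COC[C@:3]1(c2ncco2)[S:8][N:1]=[CH:2][O:5]1`. Now I read the left side. C2 carries one hydrogen and a triple bond to N1. N1 bears the positive charge and stands between C2 and S8, and S8 bears the negative charge. That is a short chain of three heavy atoms with a reactive atom at each end. In the other molecule, C3 is the carbonyl carbon, double-bonded to O5. C3 carries a methoxymethyl group on one side. On its other side sits a ring of five atoms, attached through the ring carbon that lies between the ring oxygen and the ring nitrogen.

Next, the right side. Two bonds form: C2-O5 and S8-C3. O5-C3 drops to a single bond. C2-N1 is drawn double there. S8 stays on N1, and a ring closes through C3, S8, N1, C2 and O5. The product `COC[C@@]1(c2ncco2)OC=NS1` holds two five-membered rings. The step drawn here, read from left to right, is a 1,3-dipolar cycloaddition of a nitrile sulfide to a carbonyl group.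

I have three open questions. How high is the barrier? Does the number depend on where I start counting? Does it depend on the level of theory?

I fix my terms now: barriers are counted from the separated molecules; unless something else is named they are given in electronic energy, in the gas phase, at ωB97M-V/def2-TZVP//B3LYP-D3(BJ)/def2-SVP. For this saddle point the calculation gives a 6.5 kcal/mol barrier in electronic energy above the separated molecules at ωB97M-V/def2-TZVP//B3LYP-D3(BJ)/def2-SVP in the gas phase.

That answers the first question for one starting point. The two partners also form a complex, and that minimum is a starting point of its own. Counted from that complex, the same saddle point has a 9.9 kcal/mol barrier in electronic energy above the complex of the two partners at ωB97M-V/def2-TZVP//B3LYP-D3(BJ)/def2-SVP in the gas phase. I still want the distance between the two starting points, and I take it at the level of the geometries. There, counted from the complex of the two partners the barrier in electronic energy at B3LYP-D3(BJ)/def2-SVP in the gas phase is 5.5 kcal/mol higher than counted from the separated molecules. One caution: in a basis of this size each partner borrows the other's basis functions once the two are close, which lowers the complex and the transition state by a few kcal/mol against the separated molecules (basis-set superposition).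

I move on to the third question. I keep the structures as they are and change the level alone. On the geometries optimised at B3LYP-D3(BJ)/def2-SVP, the saddle point's and those of the minima on both sides, the barrier in electronic energy above the separated molecules in the gas phase comes to 2.9 kcal/mol at B3LYP-D3(BJ)/def2-SVP, 4.0 kcal/mol at B3LYP-D3(BJ)/6-31G(d), 5.5 kcal/mol at PBE0-D3(BJ)/def2-TZVP, 9.5 kcal/mol at ωB97X-D/6-311+G(d,p) and 6.5 kcal/mol at ωB97M-V/def2-TZVP.

I take the shifts one at a time, each against the level of the geometries. First, going from B3LYP-D3(BJ)/def2-SVP to B3LYP-D3(BJ)/6-31G(d)//B3LYP-D3(BJ)/def2-SVP, in electronic energy in the gas phase, raises the barrier, counted from the separated molecules, by 1.1 kcal/mol. Next, going from B3LYP-D3(BJ)/def2-SVP to PBE0-D3(BJ)/def2-TZVP//B3LYP-D3(BJ)/def2-SVP, in electronic energy in the gas phase, raises the barrier, counted from the separated molecules, by 2.6 kcal/mol. Then, going from B3LYP-D3(BJ)/def2-SVP to ωB97X-D/6-311+G(d,p)//B3LYP-D3(BJ)/def2-SVP, in electronic energy in the gas phase, raises the barrier, counted from the separated molecules, by 6.6 kcal/mol.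

That leaves the far end of the path, where the new ring stands closed. The step has a reaction energy of -27.2 kcal/mol in electronic energy between the minima at the two ends of the path at B3LYP-D3(BJ)/def2-SVP in the gas phase. It also has a reaction energy of -36.3 kcal/mol in electronic energy between the minima at the two ends of the path at ωB97M-V/def2-TZVP//B3LYP-D3(BJ)/def2-SVP in the gas phase.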